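Let us put the drawing on the board and read it slowly: `N#C[C:7]#[N+:4][O-:1].CN(C)C(=O)[C:5]#[N:9]>>CN(C)C(=O)[c:5]1[o:1][n:4][c:7](C#N)[n:9]1`. On the left, C7 carries a cyano group and is joined by a triple bond to N4, which bears a positive formal charge and holds O1, with its negative formal charge. In the second molecule, C5 carries the dimethylamide group through the carbonyl carbon and is joined by a triple bond to N9, which has no other neighbour. As drawn, from left to right, this step is a 1,3-dipolar cycloaddition of a nitrile oxide to a cyano group. Partner A is `N#C[C:7]#[N+:4][O-:1]`, which bears O1, N4 and C7, and partner B is `CN(C)C(=O)[C:5]#[N:9]`, which bears C5 and N9.

On the right of the arrow, O1, N4, C7, N9 and C5 make a ring of five atoms, and the cyano and dimethylamide groups stay on C7 and C5. Two bonds have to form, C7-N9 and O1-C5. So we have a list of questions for the board. How long are these two bonds at the transition state, and how far has each come? Where does that point lie between the two ends? Which partner gives electrons? What does each partner pay to be bent into shape? And how high is the barrier?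

We take the geometry now. The saddle point shows C7-N9 at 1.95 Å and O1-C5 at 2.34 Å at the transition state. The finished ring has C7-N9 measuring 1.38 Å at the product end of the path and O1-C5 measuring 1.35 Å. To follow the bonding, we need one convention: by bond order is meant the Wiberg bond order in the IAO basis, by charge the IAO charge, at B3LYP-D3(BJ)/def2-SVP. The saddle point carries a C7-N9 bond order of 0.36 at the transition state and an O1-C5 bond order of 0.18. On the bonds that the partners bring along, the same point shows an N4-O1 bond order of 1.43, a C7-N4 bond order of 1.96 and an N9-C5 bond order of 2.59. C7-N9 stands at 30% of its change in bond order, and O1-C5 stands at 16% of its change in bond order. The two forming bonds have made 23% of their change in bond order on average. The transition state is early. Along the path O1-C5 lags behind C7-N9. The path runs in one stage.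

Now for the direction of electron flow. Partner B has given up 0.06 e of charge at the transition state, and partner A has taken up 0.06 e of charge at the transition state. We can put the orbitals beside those charges: the gap from the HOMO of partner A to the LUMO of partner B at B3LYP-D3(BJ)/def2-SVP, 6.9 eV, is larger than the gap from the HOMO of partner B to the LUMO of partner A at B3LYP-D3(BJ)/def2-SVP, 5.2 eV.

Next we turn to energies. Here the level is M06-2X/def2-TZVP//B3LYP-D3(BJ)/def2-SVP in the gas phase, energies are told in electronic energy and a barrier is measured from the complex of the two partners, save where something else is named. What does the bending cost each partner? Here the electronic distortion energy of partner B at B3LYP-D3(BJ)/def2-SVP in the gas phase, 1.6 kcal/mol, is smaller than that of partner A, 23.3 kcal/mol. Against that cost stands an electronic interaction energy of -13.1 kcal/mol between the two distorted partners at the transition state at B3LYP-D3(BJ)/def2-SVP in the gas phase. The 23.3 kcal/mol of electronic energy to distort partner A, the 1.6 kcal/mol of electronic energy to distort partner B and the electronic interaction energy of -13.1 kcal/mol between them add up to the barrier of 11.8 kcal/mol in electronic energy above the separated molecules at B3LYP-D3(BJ)/def2-SVP in the gas phase.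

How high is the climb from the complex? The calculation gives a barrier that comes to 22.4 kcal/mol in electronic energy above the complex of the two partners at M06-2X/def2-TZVP//B3LYP-D3(BJ)/def2-SVP in the gas phase. And where does the step end? Our last line on the board is a reaction energy that comes to -47.5 kcal/mol in electronic energy between the minima at the two ends of the path at M06-2X/def2-TZVP//B3LYP-D3(BJ)/def2-SVP in the gas phase.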